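`c1ccc(O[C:6](/[CH:5]=[CH:1]\[CH:9]=[CH2:3])=[CH2:8])cc1>>c1ccc(O[C:6]2=[CH:5][CH:1]=[CH:9][CH2:3][CH2:8]2)cc1`

`N#Cc1cccc([C:6](/[CH:5]=[CH:1]\[CH:9]=[CH2:3])=[CH2:8])c1>>N#Cc1cccc([C:6]2=[CH:5][CH:1]=[CH:9][CH2:3][CH2:8]2)c1`

One class holds both reactions shown: taken from left to right as drawn, either one is a 6 pi electrocyclic ring closure.

Both the phenoxy member and the 3-cyanophenyl member have the same open carbon chain on the left-hand side: the methylene end C3 is bonded to C9, C9 to C1, C1 to C5, C5 to C6, and C6 to the methylene end C8. In that chain C3-C9, C1-C5 and C6-C8 are drawn double, C9-C1 and C5-C6 single. The right-hand side of each reaction is a six-membered carbon ring with two double bonds in it. The new bond is C3-C8, which closes the ring. C9-C1 rises to a double bond, and C5-C6 rises to a double bond. C3-C9 drops to a single bond, C1-C5 drops to a single bond, and C6-C8 drops to a single bond. The one group that is changed is the group on C6, an atom whose bonds change, and it stands there on both sides. In the phenoxy member it is a phenoxy group, joined to C6 through its oxygen, with the benzene ring one atom further off. In the 3-cyanophenyl member it is a 3-cyanophenyl group, joined to C6 through a ring carbon, with the cyano group further off at the meta position of that ring.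

Right-hand side less left-hand side, taken between the reactant and the product, each at its lowest located minimum: that is either member's reaction energy; the reaction energies compared are electronic ones, from the single level B3LYP-D3(BJ)/def2-SVP; reaction energies are ranked with their signs, the more negative being the lower, and not ranked at 1.0 kcal/mol or less apart; the same structures, those optimised in the gas phase, are used in both media. In the gas phase, -19.0 kcal/mol is computed as the reaction energy of the phenoxy member, -21.8 kcal/mol as that of the 3-cyanophenyl member: the 3-cyanophenyl member is lower in reaction energy by 2.8 kcal/mol. The phenoxy member has a reaction energy of -18.7 kcal/mol in a conductor-like polarizable continuum model of acetonitrile, the 3-cyanophenyl member one of -21.6 kcal/mol, so that the 3-cyanophenyl member lies 2.9 kcal/mol lower. On paper, the 3-cyanophenyl member's reaction forwards and the phenoxy member's backwards add up to an exchange, whose energy is the 3-cyanophenyl member's reaction energy less the phenoxy member's. The shifts from the gas phase to the conductor-like model of acetonitrile are +0.3 kcal/mol (the phenoxy member) and +0.2 kcal/mol (the 3-cyanophenyl member); the difference reads -2.8 kcal/mol in the gas phase and -2.9 kcal/mol in the conductor-like model of acetonitrile and so changes by 0.1 kcal/mol. The count for this class covers 108 pairs built from 88 reactions: the median shift of a reaction energy is 0.4 kcal/mol in size, the median change of a difference 0.2 kcal/mol; eight in ten differences change by 0.6 kcal/mol or less; of 81 pairs with a lower member in the gas phase, that member is still the lower in the conductor-like model of acetonitrile in 73, the other one in none, and the call is too close in 8; this pair was itself counted. If the pair is a new one of this class, take the difference in the conductor-like model of acetonitrile to be its value in the gas phase: within 0.6 kcal/mol of that value eight times out of ten; of the 81 ranked pairs the ranking survives in 73; single reaction energies are shifted at least twice as much, 0.4 kcal/mol against 0.2 kcal/mol in the median; what is measured is the change of medium, not the error of the continuum model. This pair's own difference changes by 0.1 kcal/mol between the two settings, within the rule's 0.6 kcal/mol; the ranking is the same both times: the 3-cyanophenyl member lies lower in the gas phase and in the conductor-like model of acetonitrile.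

How often such an estimate holds was counted on some computed cases of the class; for further cases it may hold less often.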